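`O=C(c1ccc(-[c:6]2[n:4][s:1][c:3](=O)[o:9]2)cc1)C(F)(F)F`

Question: how far along its path does the saddle point of this step lie, and where does that place the step among the others of its class? The answer starts from the groups on the reacting atoms as drawn. C6 carries a benzene ring, and para to C6 that benzene ring bears a trifluoroacetyl group, a ketone carbonyl with a trifluoromethyl group on its carbon. C3 carries an exocyclic carbonyl oxygen. N4, S1 and O9 carry no substituent: each is bonded to ring atoms alone. The reaction as drawn is `O=C(c1ccc(-[c:6]2[n:4][s:1][c:3](=O)[o:9]2)cc1)C(F)(F)F>>O=C(c1ccc([C:6]#[N+:4][S-:1])cc1)C(F)(F)F.O=[C:3]=[O:9]`. As drawn, from left to right, this step is a loss of carbon dioxide from a 1,3,4-oxathiazol-2-one to a nitrile sulfide.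

The reactant holds a five-membered ring made of two carbons, one nitrogen, one sulfur and one oxygen. Going round it, C6 is bonded to N4, N4 to S1, S1 to C3, C3 to O9 and O9 back to C6. So C3 stands between S1 and O9, and C6 stands between N4 and O9. Two bonds of this ring break: C6-O9 and S1-C3. The breaking of C6-O9 parts O9 from C6, and the breaking of S1-C3 parts C3 from S1. The fragment that comes away holds C3, its exocyclic oxygen and O9, and it is carbon dioxide, in which C3-O9 rises to a double bond. The other product keeps C6, N4 and S1 in an open chain that runs from the benzene ring to a terminal sulfur. C6 and N4, neighbours in the ring of the reactant, are joined by a triple bond in the nitrile sulfide `O=C(c1ccc([C:6]#[N+:4][S-:1])cc1)C(F)(F)F`. As drawn, N4 there carries a formal positive charge and S1 a formal negative charge. The nitrogen-sulfur bond stands on both sides of the arrow, and the benzene ring and the trifluoroacetyl group are drawn alike on both sides. One molecule stands on the left and two on the right. The bonds to follow along the path are therefore the two breaking ones, C6-O9 and S1-C3. How far have they come at the saddle point?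

Energies are electronic, at B3LYP-D3(BJ)/def2-SVP in the gas phase, counted from the minimum at the reactant end of the path; how far a bond has come means the share made of its change in Wiberg bond order between the path's two ends. 34.8 kcal/mol is the barrier, +8.3 kcal/mol the reaction energy. The saddle point has C6-O9 at 2.02 Å (bond order 0.28) and S1-C3 at 2.24 Å (bond order 0.49). 63%: so far, on the mean, the two breaking bonds have come at the saddle point; over 44 steps of the class, computed alike, the median is 62%, and the middle eight tenths run from 61% to 63%: this step lies at the upper edge of that span, within a point of its end. Halved at the median of their reaction energies, +8.6 kcal/mol, these steps show a median of 62% at the saddle points of the less uphill half and of 62% in the other half: within a point of each other: in this class the two halves do not part; this step is of the less uphill half. Its class beside two others computed alike, in the order of their median reaction energies; each gives that median and the median of how far the bonds have come at the saddle points: a 1,3-dipolar cycloaddition of an azomethine ylide to an alkyne, 123 steps: -67.2 kcal/mol, 21%; a transfer of two hydrogens from an amine borane to an imine, 36 steps: -19.1 kcal/mol, 38%; this step's class, 44 steps: +8.6 kcal/mol, 62%. In 100 of every 100 steps of this step's class the bond that stands in C6-O9's place is further along at the saddle point than the one in S1-C3's, in 0 the other way round; in 0 the two are level or no call can be made; in this step C6-O9 is the further along. Within one point of the median of this step's class: there lie eight of ten or more of its steps, and so much a next step of the class has to allow for. With the geometries unchanged, a better level, ωB97M-V/def2-TZVP, gives this step a barrier of 43.2 kcal/mol and a reaction energy of +18.1 kcal/mol. At ωB97M-V/def2-TZVP the median reaction energy for this step's class would be about +18 kcal/mol in place of +8.6 kcal/mol.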